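What barrier does the step `CO[C:1]([CH:3]=[CH2:5])=[CH2:9].O=C1C=CC(=O)[CH:4]=[C:8]1F>>CO[C:1]1=[CH:3][CH2:5][C@H:4]2C(=O)C=CC(=O)[C@@:8]2(F)[CH2:9]1` have, and what does the word barrier stand for in its case?

The diene `[CH2:5]=[CH:3][C:1](=[CH2:9])OC` carries its methoxy group on C1, which also holds the methylene end C9 and is joined to C3; C3 is bonded to the other methylene end, C5. The dienophile `O=C1C=CC(=O)[C:8](F)=[CH:4]1` has a six-membered ring in which C8 bears the fluorine, C4 bears one hydrogen, and each of the two sits next to a ring carbonyl group. As drawn, from left to right, this step is a Diels-Alder reaction. Two bonds form, C5-C4 and C9-C8. C3-C1 rises to a double bond, while C5-C3, C1-C9 and C4-C8 each drop to a single bond. At the transition state the reacting atoms form a ring of six atoms, and the path is endo.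

The forecaster reasoned that the methoxy group should make the diene electron rich. It reasoned that the two carbonyl groups should make the reacting double bond electron poor, and that the fluorine should lower the dienophile's orbital further. From this pairing one would expect a barrier below that of unactivated partners. The forecaster argued that two pi bonds would become two single bonds and that conjugation would be lost only in part. The fluorinated quaternary centre at C8 should temper the energy released, and the step should still run strongly downhill.

For the numbers that follow, unless the sentence names something else, read every energy as electronic energy at ωB97M-V/def2-TZVP on geometries from B3LYP-D3(BJ)/def2-SVP in the gas phase and every barrier as measured from the separated molecules. The calculation gives a 15.4 kcal/mol barrier at ωB97M-V/def2-TZVP//B3LYP-D3(BJ)/def2-SVP in the gas phase, in electronic energy, above the separated molecules. The blind forecast of 13.0 kcal/mol for the barrier in electronic energy above the separated molecules at ωB97M-V/def2-TZVP//B3LYP-D3(BJ)/def2-SVP in the gas phase lies 2.4 kcal/mol under the calculated value.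

Now the kind of energy. Zero-point energy comes in with a 16.8 kcal/mol barrier at ωB97M-V/def2-TZVP//B3LYP-D3(BJ)/def2-SVP in the gas phase, in electronic energy with zero-point energy, above the separated molecules. Enthalpy comes next, with a 16.1 kcal/mol barrier at ωB97M-V/def2-TZVP//B3LYP-D3(BJ)/def2-SVP in the gas phase, in enthalpy, above the separated molecules. The step then shows a 30.8 kcal/mol barrier at ωB97M-V/def2-TZVP//B3LYP-D3(BJ)/def2-SVP in the gas phase, in free energy (harmonic, 1 atm), above the separated molecules. Low modes after Grimme bring a 31.3 kcal/mol barrier at ωB97M-V/def2-TZVP//B3LYP-D3(BJ)/def2-SVP in the gas phase, in free energy (low modes after Grimme, 1 atm), above the separated molecules.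

For molecules in a solvent, the standard state of a free energy is a concentration of unit molarity, in place of a fixed gas pressure. On this footing the harmonic treatment gives a 28.9 kcal/mol barrier at ωB97M-V/def2-TZVP//B3LYP-D3(BJ)/def2-SVP in the gas phase, in free energy (harmonic, 1 M), above the separated molecules. The treatment after Grimme gives a 29.4 kcal/mol barrier at ωB97M-V/def2-TZVP//B3LYP-D3(BJ)/def2-SVP in the gas phase, in free energy (low modes after Grimme, 1 M), above the separated molecules.

What happens when the structures stay and the level changes? One set of structures, the saddle point and the minima on both sides as optimised at B3LYP-D3(BJ)/def2-SVP, gives a barrier in electronic energy above the separated molecules in the gas phase of 8.2 kcal/mol at B3LYP-D3(BJ)/def2-SVP, 7.5 kcal/mol at B3LYP-D3(BJ)/6-31G(d), 12.6 kcal/mol at B3LYP-D3(BJ)/def2-TZVP, 12.1 kcal/mol at M06-2X/6-311+G(d,p) and 15.4 kcal/mol at ωB97M-V/def2-TZVP. Each level can be set against the level of the geometry. In electronic energy in the gas phase, the change from B3LYP-D3(BJ)/def2-SVP to B3LYP-D3(BJ)/6-31G(d)//B3LYP-D3(BJ)/def2-SVP moves the barrier, counted from the separated molecules, by 0.7 kcal/mol: the two values count as about the same. In electronic energy in the gas phase, the change from B3LYP-D3(BJ)/def2-SVP to B3LYP-D3(BJ)/def2-TZVP//B3LYP-D3(BJ)/def2-SVP raises the barrier, counted from the separated molecules, by 4.4 kcal/mol. Likewise, in electronic energy in the gas phase, the change from B3LYP-D3(BJ)/def2-SVP to M06-2X/6-311+G(d,p)//B3LYP-D3(BJ)/def2-SVP raises the barrier, counted from the separated molecules, by 3.9 kcal/mol.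

Where does the step lead? The path has a -32.1 kcal/mol reaction energy at B3LYP-D3(BJ)/def2-SVP in the gas phase, in electronic energy, between the minima at the two ends of the path. The step shows a -36.8 kcal/mol reaction energy at ωB97M-V/def2-TZVP//B3LYP-D3(BJ)/def2-SVP in the gas phase, in electronic energy, between the minima at the two ends of the path. The two sides have a -46.5 kcal/mol reaction energy at ωB97M-V/def2-TZVP//B3LYP-D3(BJ)/def2-SVP in the gas phase, in electronic energy, between the separate, relaxed molecules of the two sides. The blind forecast of -31.0 kcal/mol for the reaction energy in electronic energy between the separate, relaxed molecules of the two sides at ωB97M-V/def2-TZVP//B3LYP-D3(BJ)/def2-SVP in the gas phase lies 15.5 kcal/mol over the calculated value.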